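`C/[C:4](=[CH:6]/[CH:9]=[N:1]/c1ccco1)[O:3][SiH:7](C)C`

The bond to be made is N1-Si7 and the bond to be broken is O3-Si7, in the reaction `C/[C:4](=[CH:6]/[CH:9]=[N:1]/c1ccco1)[O:3][SiH:7](C)C>>C[C:4](/[CH:6]=[CH:9]\[N:1](c1ccco1)[SiH:7](C)C)=[O:3]`.

As drawn, from left to right, this step is a 1,5-shift of a silyl group from oxygen to nitrogen.

What does the reactant carry at these atoms? Its reacting atoms form an open chain, O3, C4, C6, C9, N1. O3 is joined to C4 and to Si7, and Si7 bears one hydrogen and two methyl groups. C4 bears a methyl group and stands in a double bond to C6. C6 and C9 each bear one hydrogen and are joined by a single bond. C9 stands in a double bond to N1, and N1 bears a furan ring, joined through the ring carbon next to the ring oxygen.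

What is new in the product? N1 now bears Si7, and N1-C9 drops to a single bond. C9-C6 rises to a double bond and C6-C4 drops to a single bond. C4-O3 rises to a double bond, which makes the product a methyl ketone at C4, and O3 bears no silicon.

Geometries from B3LYP-D3(BJ)/def2-SVP; on them electronic energies in the gas phase, barriers from the reactant at its lowest located minimum. From B3LYP-D3(BJ)/def2-SVP to B3LYP-D3(BJ)/def2-TZVP this step's barrier goes from 8.0 kcal/mol to 9.2 kcal/mol: by +1.2 kcal/mol. The class's own record, 64 steps computed alike: a median move of +1.1 kcal/mol, eight of ten from +0.7 kcal/mol to +3.0 kcal/mol: this step lies inside that span. The class's median move, +1.1 kcal/mol, is smaller than the allowance, so it is the allowance that counts; for a next step computed alike expect the barrier at B3LYP-D3(BJ)/def2-TZVP within 1.9 kcal/mol of its barrier at B3LYP-D3(BJ)/def2-SVP plus the class's median: the sum lay that near in eight of ten or more of the steps counted. This step's own barriers, 8.0 kcal/mol at B3LYP-D3(BJ)/def2-SVP and 9.2 kcal/mol at B3LYP-D3(BJ)/def2-TZVP, differ by 1.2 kcal/mol; the sum with the median, 9.1 kcal/mol, is 0.1 kcal/mol off, within the allowance. This step is itself among the 64 steps counted.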